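`C#C[c:9]1[cH:8][n:6][n:5][nH:1]1`

One bond has to break in this step, N5-N1, and no bond has to be made. The reactant `C#C[c:9]1[cH:8][n:6][n:5][nH:1]1` is a five-membered ring built from N1, N5, N6, C8 and C9; N1 carries a hydrogen, C9 carries the ethynyl group, and C8 carries a hydrogen. Cutting N5-N1 opens the ring, so the five atoms become a chain, `[H]/[N:1]=[C:9](\C#C)[CH-:8][N+:6]#[N:5]`. At one end of the chain N1 keeps its hydrogen, and C9-N1 rises to a double bond. At the other end N6-N5 is drawn as a triple bond with N5 terminal, a formal positive charge on N6 and a formal negative charge on C8. The ethynyl group on C9 is drawn alike on both sides of the arrow. The whole step is `C#C[c:9]1[cH:8][n:6][n:5][nH:1]1>>[H]/[N:1]=[C:9](\C#C)[CH-:8][N+:6]#[N:5]`.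

The saddle point and the minima on both sides of it were optimised once, and every other level enters as a single point on those geometries. As for the convention, the level is B3LYP-D3(BJ)/def2-SVP in the gas phase and the energies are given in electronic energy, unless something else is named; a barrier is counted from the minimum at the reactant end of the path. Two questions are open. By how much does the barrier of this ring opening differ when another level takes the place of the geometry's own? And how high is the barrier at each level?

The shifts come before the barriers, with the levels taken in the order of their names. Leaving out the dispersion term comes next to the geometry's own level: in electronic energy in the gas phase, the change from B3LYP-D3(BJ)/def2-SVP to B3LYP/def2-SVP//B3LYP-D3(BJ)/def2-SVP moves the barrier, counted from the minimum at the reactant end of the path, by 0.3 kcal/mol, which counts as about the same. For the next level, in electronic energy in the gas phase, the change from B3LYP-D3(BJ)/def2-SVP to M06-2X/def2-TZVP//B3LYP-D3(BJ)/def2-SVP raises the barrier, counted from the minimum at the reactant end of the path, by 5.0 kcal/mol. For the remaining level, in electronic energy in the gas phase, the change from B3LYP-D3(BJ)/def2-SVP to ωB97M-V/def2-TZVP//B3LYP-D3(BJ)/def2-SVP raises the barrier, counted from the minimum at the reactant end of the path, by 3.8 kcal/mol.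

Next come the barriers themselves, in the same order of levels. For the opening of the ring at N5-N1, the barrier in electronic energy above the minimum at the reactant end of the path in the gas phase, always with the saddle point and the minima on both sides as optimised at B3LYP-D3(BJ)/def2-SVP, comes to 30.4 kcal/mol at B3LYP-D3(BJ)/def2-SVP, 30.8 kcal/mol at B3LYP/def2-SVP, 35.4 kcal/mol at M06-2X/def2-TZVP and 34.2 kcal/mol at ωB97M-V/def2-TZVP.

The reaction energies belong to the same minima and are taken in the same order. The geometry's own level has a reaction energy in electronic energy between the minima at the two ends of the path at B3LYP-D3(BJ)/def2-SVP in the gas phase that comes to 21.9 kcal/mol. The single point that leaves out the dispersion term yields a reaction energy in electronic energy between the minima at the two ends of the path at B3LYP/def2-SVP//B3LYP-D3(BJ)/def2-SVP in the gas phase that comes to 21.7 kcal/mol. Then the calculation finds a reaction energy in electronic energy between the minima at the two ends of the path at M06-2X/def2-TZVP//B3LYP-D3(BJ)/def2-SVP in the gas phase that comes to 22.6 kcal/mol. The list closes with a reaction energy in electronic energy between the minima at the two ends of the path at ωB97M-V/def2-TZVP//B3LYP-D3(BJ)/def2-SVP in the gas phase that comes to 24.1 kcal/mol.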